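Two molecules meet here, `O=[C:9]=[CH:4]F` and `C1CO[CH:5]=[CH:7]C1`. In the first, C9 carries a doubly bonded oxygen and is doubly bonded to C4 as well. C4 bears a fluorine and a hydrogen. In the second, a six-membered ring holds one oxygen and one double bond, C5-C7. C5 is bonded to the ring oxygen, and C7 is bonded to a methylene group of the ring.

Which bonds must change to give `O=[C:9]1[C@H:4](F)[C@H:7]2CCCO[C@@H:5]12`? C4-C7 forms and C9-C5 forms, so a four-membered ring closes onto the six-membered one. C4-C9 drops to a single bond, and C5-C7 drops to a single bond. The carbonyl oxygen stays on C9 and the fluorine stays on C4.

What would one expect from the structures alone? The forecaster reasoned that C9 is the electrophilic site of its molecule and that the bond to it should develop ahead of the bond to C4. The forecaster thought that the oxygen on C5 would not support a discrete charged intermediate, so it expected one continuous passage through one transition state. It expected the saddle point to lie near the middle of the path. The forecaster judged the pairing of C9 with C5 to be the electronically less natural one, which should add to the cost, while the fluorine was expected to keep that cost in check.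

Two conventions come before any number. For the energies, the level is B3LYP-D3(BJ)/def2-SVP in the gas phase and the energies are given in electronic energy, unless something else is named; a barrier is counted from the complex of the two partners. For the bonding, the charges are IAO charges and the bond orders are of Wiberg's kind, in the IAO basis.

Where do the two new bonds stand at the top of the path? The thing to look at is the distance from C9 to C5 beside that from C4 to C7: 51% into the stretch of the path in which the bonds change, the electronic energy at B3LYP-D3(BJ)/def2-SVP in the gas phase stands at 20.7 kcal/mol above the complex of the two partners; C4-C7 is 2.45 Å long (bond order 0.34), C9-C5 is 1.66 Å long (0.70). The transition state comes at 51% of the stretch of the path in which the bonds change. On the position of the saddle point, the blind forecast that the transition state would be central holds: judged by how far the bond changes have come, the transition state is central.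

Do the two bonds change as a pair or in sequence? At the transition state, C9-C5 is further along than C4-C7. The sequence over the whole path: the blind forecast that C9-C5 would change before C4-C7 along the path holds: along the path C9-C5 changes before C4-C7.

What remains to be done near the product end? The four-membered ring is the place to watch, and C4-C7 in particular: 98% into the stretch of the path in which the bonds change, the electronic energy at B3LYP-D3(BJ)/def2-SVP in the gas phase stands at 5.3 kcal/mol below the complex of the two partners; C4-C7 is 1.76 Å long (bond order 0.86), C9-C5 is 1.53 Å long (0.92). The blind forecast that the path would run in one stage holds: the path runs in one stage.

How high is the climb? The path's own summit corresponds to a 20.7 kcal/mol barrier in electronic energy above the complex of the two partners at B3LYP-D3(BJ)/def2-SVP in the gas phase. Single-point energies on the same geometries yield a 23.2 kcal/mol barrier in electronic energy above the complex of the two partners at ωB97M-V/def2-TZVP//B3LYP-D3(BJ)/def2-SVP in the gas phase. As to the height, the blind forecast of 22.0 kcal/mol for the barrier in electronic energy above the complex of the two partners at B3LYP-D3(BJ)/def2-SVP in the gas phase was 1.3 kcal/mol too high, which counts as a hit.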